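`CC(=O)OC[C:9]1=[CH:7][CH:8]=[CH:3][C@:4]1(C)[CH:2]=O>>CC(=O)OC[C:9]1=[C:4](C)[C@@H:3]([CH:2]=O)[CH:8]=[CH:7]1`

`C[C@@:4]1([CH:2]=O)[CH:3]=[CH:8][CH:7]=[C:9]1Cl>>C[C:4]1=[C:9](Cl)[CH:7]=[CH:8][C@H:3]1[CH:2]=O`

The pair shown is made of two reactions of a single class: from left to right as drawn, a [1,5]-sigmatropic shift of an acyl group around a cyclopentadiene ring each time.

The single change between the two structures is the group on C9: the acetoxymethyl member has an acetoxymethyl group there, and the chloro member has a chlorine atom. On the left-hand side of each reaction stands a five-membered ring in which C4 bears a methyl group and a formyl group, whose carbon is C2. On the right-hand side stands an isomeric cyclopentadiene, with the formyl group on C3 and the methyl group on the ring alkene carbon C4. In both members C2-C3 is the new bond, and C2-C4 is lost. In the ring, C4-C9 rises to a double bond and C8-C7 rises to a double bond, while C3-C8 drops to a single bond and C7-C9 drops to a single bond. The varied group stands on C9 on both sides of each reaction. C9 is itself an atom whose ring bonds change, and it is bonded directly to C4, the carbon that holds the formyl group on the left-hand side. C4 separates C9 from C3, the carbon that holds the formyl group on the right-hand side.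

The same structures, those optimised in the gas phase, are used in both media; two reaction energies within 1.0 kcal/mol of each other are too close to call; otherwise the more negative one is named as the lower; a reaction energy is, for both members, the difference between the reactant and the product, each at its lowest located minimum, left-hand side subtracted from right-hand side; neither the kind of energy nor the level changes: each number is an electronic reaction energy at B3LYP-D3(BJ)/def2-SVP.

Taken in the gas phase, the reaction energy is 1.1 kcal/mol in the acetoxymethyl member's case and -1.4 kcal/mol in the chloro member's: the chloro member is lower in reaction energy by 2.5 kcal/mol.

In a conductor-like polarizable continuum model of acetonitrile, 0.7 kcal/mol is computed as the reaction energy of the acetoxymethyl member, -1.7 kcal/mol as that of the chloro member; the difference comes to 2.4 kcal/mol, and the lower value belongs to the chloro member.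

Run the chloro member's reaction forwards and the acetoxymethyl member's backwards, on paper: the energy of that exchange is the chloro member's reaction energy less the acetoxymethyl member's.

The shifts from the gas phase to the conductor-like model of acetonitrile are -0.4 kcal/mol (the acetoxymethyl member) and -0.3 kcal/mol (the chloro member); the difference reads -2.5 kcal/mol in the gas phase and -2.4 kcal/mol in the conductor-like model of acetonitrile and so changes by 0.1 kcal/mol.

From 121 reactions of this class 126 pairs were formed and counted: a reaction energy shifts by 0.3 kcal/mol in the median, a difference by 0.2 kcal/mol (sizes only); eight in ten differences change by 0.6 kcal/mol at most; for the 60 pairs that can be ranked in the gas phase, the ranking in the conductor-like model of acetonitrile is the same in 53, reversed in none and too close to call in 7; that count includes this pair.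

If the pair is a new one of this class, take the difference as it stands in the gas phase and use that value in the conductor-like model of acetonitrile: eight pairs out of ten stay within 0.6 kcal/mol; the lower member stays the lower in 53 of 60 pairs that can be ranked; single reaction energies are shifted more, but less than twice as much: 0.3 kcal/mol against 0.2 kcal/mol in the median; the accuracy of the continuum model is not what these counts test.

This pair: a change of 0.1 kcal/mol in the difference, within the 0.6 kcal/mol that covers eight pairs in ten; the chloro member stays the lower member, in the gas phase and in the conductor-like model of acetonitrile.

How often such an estimate holds was counted on some computed cases of the class; for further cases it may hold less often.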